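Start with the frontier orbitals, and with the two molecules that own them: partner A is `CC(=O)OC[C:2]1=[CH:9][CH2:6][CH2:10][CH:11]=[C:7]1C`, which bears H10, C2, C6, C7, H6, C9, C10 and C11, and partner B is `[CH:5]#[CH:3]`, which bears C3 and C5. Write down the HOMO of partner A at -5.8 eV at B3LYP-D3(BJ)/def2-SVP and the LUMO of partner A at -0.8 eV at B3LYP-D3(BJ)/def2-SVP. Beside them go the HOMO of partner B at -8.0 eV at B3LYP-D3(BJ)/def2-SVP and the LUMO of partner B at 1.0 eV at B3LYP-D3(BJ)/def2-SVP. Which pairing of a filled orbital with an empty one lies closer? The gap from the HOMO of partner B to the LUMO of partner A at B3LYP-D3(BJ)/def2-SVP, 7.2 eV, is larger than the gap from the HOMO of partner A to the LUMO of partner B at B3LYP-D3(BJ)/def2-SVP, 6.8 eV.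

Now you need the whole change as drawn: `CC(=O)OC[C:2]1=[CH:9][CH2:6][CH2:10][CH:11]=[C:7]1C.[CH:5]#[CH:3]>>CC(=O)OC[c:2]1[cH:9][cH:6][cH:10][cH:11][c:7]1C.[CH2:5]=[CH2:3]`. The step drawn here, read from left to right, is a transfer of two hydrogens from a cyclohexadiene to an alkyne, drawn as one step.

What has to happen at the atoms? Read the labels. H6 leaves C6 and H10 leaves C10, and C6 and C10 are neighbours in the six-membered ring. H6 lands on C5 and H10 lands on C3, so two bonds break and two form. The triple bond C5-C3 becomes a double bond. What sits near the reacting atoms? C7 bears a methyl group and C2 bears a methylene carrying the acetate ester, while C6 and C10 bear only hydrogens. Do the two hydrogens travel as a pair? How far has each bond come at the saddle point? Does charge pass between the partners?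

The optimised saddle point, with a single imaginary frequency of 1266i cm-1, has H6-C5 at 1.51 Å and H10-C3 at 1.51 Å and H6-C6 at 1.26 Å and C10-H10 at 1.25 Å at the transition state. The two breaking bonds began with H6-C6 at 1.11 Å at the reactant end of the path and C10-H10 at 1.10 Å. To judge progress, you need a measure: charges are IAO charges and bond orders are Wiberg bond orders in the IAO basis, at B3LYP-D3(BJ)/def2-SVP. In the calculation, the four forming and breaking bonds have made 34% of their change in bond order on average at the transition state, and at the transition state, H6-C5, H10-C3, H6-C6 and C10-H10 are about equally far along. This is an early transition state. What about the pairs? Along the path H6-C5 and H10-C3 change together, and along the path C10-H10 and H6-C6 change together. The path has a single stage.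

And the charge? Partner A has given up 0.11 e of charge at the transition state, and partner B has taken up 0.11 e of charge at the transition state.

How high is the climb? What follows is electronic energy at M06-2X/def2-TZVP on geometries from B3LYP-D3(BJ)/def2-SVP in the gas phase, with each barrier counted from the complex of the two partners, wherever nothing else is named. The calculation arrives at a barrier of 36.7 kcal/mol in electronic energy above the complex of the two partners at M06-2X/def2-TZVP//B3LYP-D3(BJ)/def2-SVP in the gas phase. What does it cost to bend each partner into shape? The electronic distortion energy of partner A at B3LYP-D3(BJ)/def2-SVP in the gas phase, 23.5 kcal/mol, is larger than that of partner B, 13.8 kcal/mol. Where does the step end? It closes with a -49.1 kcal/mol reaction energy in electronic energy between the minima at the two ends of the path at M06-2X/def2-TZVP//B3LYP-D3(BJ)/def2-SVP in the gas phase.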